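`C[C:5](=[CH2:7])[CH2:1][CH:9](O)[OH:6]`

I start with the ring. Six atoms carry every change: H6, O6, C9, C1, C5 and C7. At the saddle point they close into a ring of six atoms. I trace it in the reactant `C[C:5](=[CH2:7])[CH2:1][CH:9](O)[OH:6]`. O6 holds H6. O6 sits on C9. C9 is joined to C1, C1 to C5, and C5 has a double bond to C7.

Now I walk round. H6 leaves oxygen, so O6-H6 breaks. It lands on the methylene end, so C7-H6 forms. The chain is cut in the middle: C9-C1 breaks. That leaves three bonds to adjust. C9-O6 rises to a double bond. C1-C5 rises to a double bond. C5-C7 drops to a single bond. Three bonds give way, three take over. I commit to that count.

What comes out? The piece with C9 and O6 is `O=CO`. The hydrocarbon piece is `C=C(C)C`. Good, all atoms are placed.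

The saddle point and the minima on both sides of it were optimised at B3LYP-D3(BJ)/def2-SVP. The other levels are single points on those geometries. Before any energy I fix my convention: energies are given in electronic energy at B3LYP-D3(BJ)/def2-SVP in the gas phase, unless something else is named, and a barrier is counted from the minimum at the reactant end of the path.

Two questions are open. How high is the barrier at each level? How much does the number move when I leave the level of the geometries?

Barriers come before anything else. The calculation gives this for the climb to the six-membered saddle point: on the geometries optimised at B3LYP-D3(BJ)/def2-SVP, the saddle point's and those of the minima on both sides, the barrier in electronic energy above the minimum at the reactant end of the path in the gas phase comes to 33.1 kcal/mol at B3LYP/def2-SVP, 39.2 kcal/mol at M06-2X/def2-TZVP, 38.5 kcal/mol at ωB97M-V/def2-TZVP and 32.7 kcal/mol at B3LYP-D3(BJ)/def2-SVP.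

Next the reaction energies, taken in that order of levels. With the plain functional the calculation gives a reaction energy of -5.5 kcal/mol in electronic energy between the minima at the two ends of the path at B3LYP/def2-SVP//B3LYP-D3(BJ)/def2-SVP in the gas phase. The next functional gives a reaction energy of -0.9 kcal/mol in electronic energy between the minima at the two ends of the path at M06-2X/def2-TZVP//B3LYP-D3(BJ)/def2-SVP in the gas phase. The third gives a reaction energy of -2.3 kcal/mol in electronic energy between the minima at the two ends of the path at ωB97M-V/def2-TZVP//B3LYP-D3(BJ)/def2-SVP in the gas phase. For the level of the geometries the calculation gives a reaction energy of -4.5 kcal/mol in electronic energy between the minima at the two ends of the path at B3LYP-D3(BJ)/def2-SVP in the gas phase.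

Now the shifts of the barrier, level by level. According to the calculation, going from B3LYP-D3(BJ)/def2-SVP to B3LYP/def2-SVP//B3LYP-D3(BJ)/def2-SVP, in electronic energy in the gas phase, moves the barrier, counted from the minimum at the reactant end of the path, by 0.4 kcal/mol, which counts as about the same. I move on to the second functional, where going from B3LYP-D3(BJ)/def2-SVP to M06-2X/def2-TZVP//B3LYP-D3(BJ)/def2-SVP, in electronic energy in the gas phase, raises the barrier, counted from the minimum at the reactant end of the path, by 6.5 kcal/mol. For the third functional the calculation says that going from B3LYP-D3(BJ)/def2-SVP to ωB97M-V/def2-TZVP//B3LYP-D3(BJ)/def2-SVP, in electronic energy in the gas phase, raises the barrier, counted from the minimum at the reactant end of the path, by 5.8 kcal/mol.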